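Notes for later, reactant end of the path: the two partners, every bond as drawn on the left. The whole step: `C[CH3:8].[H]/N=[C:7](\C)[N+:2](=O)[O-]>>[H]/N=[C:7](\C)[CH2:8]C.O=[NH+:2][O-]`.

One partner is ethane, `C[CH3:8]`. C8 is one of its two carbons and H8 is one of the hydrogens on C8. The other partner is `[H]/N=[C:7](\C)[N+:2](=O)[O-]`, a small imine: C7 carries a methyl group, a double bond to the nitrogen that bears a hydrogen, and a nitro group attached through its nitrogen, N2.

Reading across the arrow, two bonds break, C8-H8 and N2-C7, and two form, C7-C8 and N2-H8. The right side holds `[H]/N=[C:7](\C)[CH2:8]C`, where C7 keeps its methyl group and its imine nitrogen and now carries the two-carbon chain through C8, and `O=[NH+:2][O-]`, where the former H8 is bonded to N2. So the two-carbon chain takes the place of the nitro group on C7, and the nitro nitrogen takes up H8. At the transition state the reacting atoms form a ring of four atoms: C7, C8, H8 and N2.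

Open questions. Where on the path does the transition state lie? How high is it? Do the four bonds change together or one after the other? Is there any resting place on the way, or only one passage?

Conventions next. What follows is electronic energy at B3LYP-D3(BJ)/def2-SVP in the gas phase wherever nothing else is named, with each barrier counted from the complex of the two partners. The bond orders are of Wiberg's kind, in the IAO basis and the charges are IAO charges.

Now the atoms themselves: look at the two drawn bonds, N2-C7 and C8-H8, and at the gaps C7-C8 and N2-H8 across the ring. 2% into the stretch of the path in which the bonds change, the electronic energy at B3LYP-D3(BJ)/def2-SVP in the gas phase stands at 13.7 kcal/mol above the complex of the two partners; C7-C8 is 2.91 Å long (bond order 0.01), N2-H8 is 2.35 Å long (0.00), C8-H8 is 1.09 Å long (0.94), N2-C7 is 1.74 Å long (0.66).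

Next look at the sequence: is one of the four bonds out in front of the others along the path? Along the path C7-C8 lags behind N2-C7, along the path N2-H8 lags behind N2-C7, and along the path C8-H8 lags behind N2-C7. Each bond also has its own marker on the path. N2-C7 reaches half of its change at 37% of the stretch of the path in which the bonds change, and C8-H8 reaches half of its change at 74% of that stretch. C7-C8 reaches half of its change at 85% of that stretch, and N2-H8 reaches half of its change at 87% of that stretch.

Where does the transition state lie among those markers? The transition state comes at 79% of that stretch, and judged by how far the bond changes have come, the transition state is central. How far have the bonds got there, one against another? At the transition state, N2-C7 is further along than C8-H8, and at the transition state, N2-C7 is further along than C7-C8.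

How high is this point? The climb to it comes out as a barrier of 71.5 kcal/mol in electronic energy above the complex of the two partners at B3LYP-D3(BJ)/def2-SVP in the gas phase. Beside it stands a barrier of 74.2 kcal/mol in electronic energy above the complex of the two partners at ωB97M-V/def2-TZVP//B3LYP-D3(BJ)/def2-SVP in the gas phase.

Is there a resting place on the way? The path has a single stage.

Now the far end of the stretch, with the ring atoms in view again: the two bonds that form are the ones to read here, then the two that break. 99% into the stretch of the path in which the bonds change, the electronic energy at B3LYP-D3(BJ)/def2-SVP in the gas phase stands at 32.3 kcal/mol above the complex of the two partners; C7-C8 is 1.85 Å long (bond order 0.82), N2-H8 is 1.06 Å long (0.72), C8-H8 is 1.97 Å long (0.03), N2-C7 is 2.48 Å long (0.02). Note: at 99% of that stretch the path is not yet at its end: the energy there lies 44.8 kcal/mol above the minimum at the product end of the path. Overall there is a reaction energy in electronic energy between the minima at the two ends of the path at B3LYP-D3(BJ)/def2-SVP in the gas phase that comes to -12.5 kcal/mol.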